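Which atoms find new partners in this step, and what sits on each of them?

Start with the groups on the reacting atoms, as drawn: `[CH2:5]=[O+:4][O-:7].c1csc([CH:6]=[CH2:1])c1>>c1csc([C@H:6]2[CH2:5][O:4][O:7][CH2:1]2)c1`.

As drawn, from left to right, this step is a 1,3-dipolar cycloaddition of a carbonyl oxide to an alkene.

On the left stands the carbonyl oxide, `[CH2:5]=[O+:4][O-:7]`, a chain of three heavy atoms. C5 carries two hydrogens and a double bond to O4, which bears a formal positive charge, and O4 is joined to O7, which bears a formal negative charge. Its partner is the alkene, `[CH2:1]=[CH:6]c1cccs1`: a thiophene ring with a vinyl group on the ring carbon next to sulfur. C6, the inner alkene carbon, carries one hydrogen and the thiophene ring, and C1, the outer end, is a methylene carbon with two hydrogens.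

On the right stands one neutral molecule, `c1csc([CH:6]2[CH2:5][O:4][O:7][CH2:1]2)c1`, with a five-membered ring of three carbons and two neighbouring oxygens. Two bonds are new on this side: C5-C6 joins the carbon of the carbonyl oxide to the inner alkene carbon, and O7-C1 joins the negatively charged oxygen to the outer alkene carbon. C5-O4 drops to a single bond, and C6-C1 drops to a single bond. Both formal charges are gone.

All energies are electronic energies in the gas phase; both levels are run on one set of geometries, from B3LYP-D3(BJ)/def2-SVP; by reaction energy is meant the difference between the separate, relaxed molecules of the two sides.

At B3LYP-D3(BJ)/def2-SVP this step's reaction energy is -63.0 kcal/mol; at B3LYP-D3(BJ)/def2-TZVP it is -56.6 kcal/mol; that is a shift of +6.4 kcal/mol.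

Among the 241 steps counted for this class, the same change of level shifts the reaction energy by +7.1 kcal/mol in the median, by +6.5 kcal/mol to +8.1 kcal/mol in eight of ten; this step, one of those counted, lies under that span.

For a further step in this class, add 7.1 kcal/mol to the value at B3LYP-D3(BJ)/def2-SVP, and the result estimates its reaction energy at B3LYP-D3(BJ)/def2-TZVP; the margin is 1.0 kcal/mol, that span's farthest reach from its median; such a margin covers the move from one level to the other and says nothing of the error left at the second.

Worked on this step, -63.0 kcal/mol plus 7.1 kcal/mol makes -55.9 kcal/mol; the calculation at B3LYP-D3(BJ)/def2-TZVP has -56.6 kcal/mol, 0.7 kcal/mol away, inside the margin; a step beyond the span's end nearer the median can still lie inside the margin, which is the span's longer side. With the geometries unchanged, a better level, ωB97M-V/def2-TZVP, gives this step a reaction energy of -67.7 kcal/mol.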